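`c1([N+]([O-])=O)cnc(n1CC[S:1][C:3]([N:8]1[CH2:2][CH2:9][CH:6]([CH2:5][CH2:7]1)[O:4]S(=O)(C)=O)=S)C`

The part that moves is the ring C2-C9-C6-C5-C7-N8 in this molecule: `c1([N+]([O-])=O)cnc(n1CC[S:1][C:3]([N:8]1[CH2:2][CH2:9][CH:6]([CH2:5][CH2:7]1)[O:4]S(=O)(C)=O)=S)C`. No bond forms or breaks: this is a piperidine ring passing out of its chair. Ring atom N8 bears C3, the central carbon of a dithiocarbamate, which holds one sulfur by a double bond and S1 by a single bond. From S1 an ethylene chain leads to a nitroimidazole that also carries a methyl group, and this whole arm lies outside the moving ring. Across the ring, C6 bears O4, the oxygen of a methanesulfonate ester. The remaining ring atoms C2, C9, C5 and C7 are plain methylene carbons. The geometries and energies were obtained with OrbMol v2, a neural network potential. The drawing leaves several questions open. Does O4 stand axial or equatorial on C6 in the chair? What shape does the ring reach at the end of the path? Does N8 keep its geometry along the way? How far does the dithiocarbamate unit tilt about C3-N8 at the top of the path? How deep is the pucker at each point? What does the motion cost? Take the shape first. In the chair, O4 on C6 is axial. A chair with an axial group need not be the lower of the ring's two chairs. A chair stands at the start and a twist-boat at the end. The total pucker of the ring goes from 0.57 Å in the chair to 0.59 Å at the saddle point and to 0.75 Å in the twist-boat. The sum of the three bond angles at N8 goes from about 360° in the chair to 360° at the saddle point and to about 360° in the twist-boat. The tilt about C3-N8, counted from flat, measures about 5° at the saddle. The potential mimics ωB97M-V/def2-TZVPD. The energies now follow the ring along this path. Counting starts at the starting minimum, in gas-phase electronic energy, unless said otherwise. The ring climbs over a 7.1 kcal/mol barrier in electronic energy. The path began from a single starting conformer. The same saddle point carries a barrier of 7.1 kcal/mol in free energy at 298 K, low modes after Grimme. The second minimum sits 4.4 kcal/mol above the first in electronic energy. The ring then faces a return barrier of 2.7 kcal/mol in electronic energy. In free energy at 298 K the end lies at 4.2 kcal/mol against the start. Other ways out of this chair, and the other chair, were not computed.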